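`C[O:6][CH2:3][C@:7](C)(N)[CH2:1]N`

Four atoms, C1, C3, O6 and C7, make up the ring of the reacting atoms at the saddle point of this step: `C[O:6][CH2:3][C@:7](C)(N)[CH2:1]N>>C[O:6][C@:7](C)(N)[CH2:3][CH2:1]N`. A carbon-carbon bond forms, a carbon-oxygen bond forms, a carbon-carbon bond breaks and a carbon-oxygen bond breaks: this pattern the step shares with the other members of its class, steps that start from one molecule, all from two public data sets, all recomputed at one level. In the steps of one class the same bonds change and the same ones share an atom; the members have at most 10 non-hydrogen atoms. The reactant is an open chain with a stereocentre at C7, a carbon that bears a methyl group, an amino group and two methylene carbons. One of these, C3, links C7 to the ether oxygen O6, whose other neighbour is a methyl group. The other, C1, links C7 to a second amino group. Neither molecule carries a formal charge, and every bond in both structures is drawn single. In this step C7-C1 breaks, C3-O6 breaks, C3-C1 forms and C7-O6 forms. Each of the four atoms exchanges one bonded partner for another. The product is new in two places: C3 now stands between C7 and C1, and C7 now bears the methoxy oxygen O6 beside its amino group, with one carbon holding both an oxygen and a nitrogen. In this class one molecule passes through the saddle point; level, geometries and harmonic frequencies: B3LYP-D3(BJ)/def2-SVP, gas phase; both barriers count from the minimum at the reactant end of the path. The energy that vibrations keep at absolute zero, the zero-point energy, differs between starting point and saddle point: that difference is added to the electronic barrier. This step has an electronic barrier of 80.7 kcal/mol; with zero-point energy it stands at 75.9 kcal/mol: a correction of -4.8 kcal/mol. 92 steps of the class are counted: their median correction is -4.3 kcal/mol, and four of five run from -5.2 kcal/mol to -3.1 kcal/mol; this step's correction lies inside that range. For a further step of the class: its electronic barrier less 4.3 kcal/mol, margin 1.2 kcal/mol: enough in at least four of five counted steps. Here: 80.7 kcal/mol less 4.3 kcal/mol leaves 76.4 kcal/mol, against 75.9 kcal/mol computed: 0.5 kcal/mol apart, inside the margin.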